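`C/[CH:3]=[CH:5]\Br.N#Cc1cccc([C:2](=[O:10])[O:4][OH:6])c1>>C[C@@H:3]1[C@H:5](Br)[O:6]1.N#Cc1cccc([C:2]([OH:10])=[O:4])c1`

`C/[CH:3]=[CH:5]\OC(F)(F)F.N#Cc1cccc([C:2](=[O:10])[O:4][OH:6])c1>>C[C@@H:3]1[C@H:5](OC(F)(F)F)[O:6]1.N#Cc1cccc([C:2]([OH:10])=[O:4])c1`

One class holds both reactions shown: taken from left to right as drawn, either one is an epoxidation of an alkene by a peracid (the Prilezhaev reaction).

Same in both members: the peracid `N#Cc1cccc([C:2](=[O:10])[O:4][OH:6])c1` stands on the left-hand side and the carboxylic acid `N#Cc1cccc([C:2]([OH:10])=[O:4])c1` on the right-hand side. The other molecule on the left is an alkene, with its double bond between C3 and C5 and a methyl group on C3: `C/C=C\Br` in the bromo member, `C/C=C\OC(F)(F)F` in the trifluoromethoxy member. In its place the right-hand side has an epoxide, a three-membered ring: `C[C@H]1O[C@H]1Br` in the bromo member, `C[C@H]1O[C@H]1OC(F)(F)F` in the trifluoromethoxy member.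

Bond changes, the same list for both members. New on the right are C3-O6 and C5-O6, which close the ring on O6, and H6-O10, the hydroxyl bond of the acid. Gone are O6-O4 and O6-H6. C3-C5 drops to a single bond, O4-C2 rises to a double bond, and C2-O10 drops to a single bond.

The one changed group is the substituent on C5: a bromine atom in the bromo member, a trifluoromethoxy group, bound through its own oxygen, in the trifluoromethoxy member. On both sides it sits directly on C5, an atom whose bonds change: on the left C5 is an alkene carbon, on the right a ring carbon bonded to O6.

A difference of 1.0 kcal/mol or less is too close to call; above that, the lower reaction energy is the more negative or less positive one; both reaction energies are defined alike: the difference between the separate, relaxed molecules of the two sides, with the left-hand side subtracted; the same structures, those optimised in the gas phase, are used in both media; the four reaction energies are electronic energies, computed at B3LYP-D3(BJ)/def2-SVP.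

In the gas phase the bromo member shows a reaction energy of -50.2 kcal/mol, the trifluoromethoxy member one of -52.6 kcal/mol: the trifluoromethoxy member is lower in reaction energy by 2.4 kcal/mol.

The bromo member has a reaction energy of -52.8 kcal/mol in a conductor-like polarizable continuum model of acetonitrile, the trifluoromethoxy member one of -55.4 kcal/mol; the two differ by 2.6 kcal/mol, with the trifluoromethoxy member the lower.

The difference, the trifluoromethoxy member's reaction energy less the bromo member's, is itself a reaction energy: that of a formal exchange, the trifluoromethoxy member's reaction run forwards and the bromo member's run backwards.

The shifts from the gas phase to the conductor-like model of acetonitrile are -2.6 kcal/mol (the bromo member) and -2.8 kcal/mol (the trifluoromethoxy member): the difference goes from -2.4 kcal/mol to -2.6 kcal/mol, a change of 0.2 kcal/mol.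

For this class the count runs over 570 pairs, which draw on 412 reactions: a reaction energy shifts by 2.7 kcal/mol in the median, a difference by 0.3 kcal/mol (sizes only); eight in ten differences change by 0.8 kcal/mol at most; a lower member is named in the gas phase in 314 pairs; in the conductor-like model of acetonitrile that member stays lower in 288, gives way in none, and the call is too close in 26; this pair was itself counted.

Given a further pair from this class, the difference in the conductor-like model of acetonitrile can be put equal to the one in the gas phase, a rule that is off by 0.8 kcal/mol or less eight times out of ten; the ranking is kept in 288 of 314 ranked pairs; for a single reaction energy the median shift is 2.7 kcal/mol, two times the difference's 0.3 kcal/mol or more; the 0.8 kcal/mol reflects how the differences scatter, not how accurate the continuum model is.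

Held against that rule, this pair's difference changes by 0.2 kcal/mol, within the rule's 0.8 kcal/mol; and the trifluoromethoxy member keeps the lower reaction energy from the gas phase to the conductor-like model of acetonitrile.

How often such an estimate holds was counted on some computed cases of the class; for further cases it may hold less often.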